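Notes to self on `N[c:5]1o[cH:8][c:3](O)[c:4]1O>>N[C:5]12O[CH:8]1[C:3](O)=[C:4]2O`. Start with what the drawing shows. The reactant `N[c:5]1o[cH:8][c:3](O)[c:4]1O` is a five-membered ring with one oxygen atom in it. C5 and C8 are the two ring carbons next to that oxygen. C5 carries the amino group, C8 carries only a hydrogen. C4 sits next to C5 and bears a hydroxyl group; C3 sits next to C8 and bears the other hydroxyl group. So every ring carbon except C8 has a heteroatom substituent.

Now the product `N[C:5]12O[CH:8]1[C:3](O)=[C:4]2O`. A new bond, C5-C8, forms across the ring. C5 and C8 both stay attached to the ring oxygen, so the product holds a three-membered ring of C5, C8 and oxygen, joined along the new bond to a four-membered carbon ring made of C5, C4, C3 and C8. In the product the only double bond drawn lies between C4 and C3, with both hydroxyl groups still on it. At the saddle point C5 and C8 form a ring of three atoms with the spectator ring oxygen, while the reacting atoms C5, C4, C3 and C8 form the four-membered ring.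

On method: the saddle point and the minima on both sides were optimised at B3LYP-D3(BJ)/def2-SVP, and each other level is a single point on those geometries. For the bookkeeping, the level is B3LYP-D3(BJ)/def2-SVP in the gas phase and the energies are given in electronic energy, unless something else is named; a barrier is counted from the minimum at the reactant end of the path.

Questions I want answered. How high is the climb for closing C5-C8? How much does that number move when the dispersion term is taken off and the basis set is kept? How much does it move at the two levels with the triple-zeta basis set?

Shifts come ahead of the absolute values. Going to the plain variant, set against B3LYP-D3(BJ)/def2-SVP, B3LYP/def2-SVP//B3LYP-D3(BJ)/def2-SVP moves the barrier, counted from the minimum at the reactant end of the path, by 0.3 kcal/mol, which counts as about the same, both in electronic energy in the gas phase. For the range-separated level, the calculation says that set against B3LYP-D3(BJ)/def2-SVP, ωB97M-V/def2-TZVP//B3LYP-D3(BJ)/def2-SVP lowers the barrier, counted from the minimum at the reactant end of the path, by 2.1 kcal/mol, both in electronic energy in the gas phase.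

Next the barriers themselves, same order of levels. The starting value from the calculation is a barrier in electronic energy above the minimum at the reactant end of the path at B3LYP-D3(BJ)/def2-SVP in the gas phase that comes to 76.2 kcal/mol. The next single point gives a barrier in electronic energy above the minimum at the reactant end of the path at B3LYP/def2-SVP//B3LYP-D3(BJ)/def2-SVP in the gas phase that comes to 75.9 kcal/mol. Moving on to another functional and basis set, the calculation gives a barrier in electronic energy above the minimum at the reactant end of the path at M06-2X/def2-TZVP//B3LYP-D3(BJ)/def2-SVP in the gas phase that comes to 75.2 kcal/mol. The remaining single point gives a barrier in electronic energy above the minimum at the reactant end of the path at ωB97M-V/def2-TZVP//B3LYP-D3(BJ)/def2-SVP in the gas phase that comes to 74.1 kcal/mol.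

What does the ring closure cost between the two minima? The optimisation level yields a 60.7 kcal/mol reaction energy in electronic energy between the minima at the two ends of the path at B3LYP-D3(BJ)/def2-SVP in the gas phase. The calculation then gives a 60.1 kcal/mol reaction energy in electronic energy between the minima at the two ends of the path at B3LYP/def2-SVP//B3LYP-D3(BJ)/def2-SVP in the gas phase. After that comes a 56.6 kcal/mol reaction energy in electronic energy between the minima at the two ends of the path at M06-2X/def2-TZVP//B3LYP-D3(BJ)/def2-SVP in the gas phase. The closing entry from the calculation is a 55.1 kcal/mol reaction energy in electronic energy between the minima at the two ends of the path at ωB97M-V/def2-TZVP//B3LYP-D3(BJ)/def2-SVP in the gas phase.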